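Which bonds change in this step, and what stands on each side of it?

The groups on the reacting atoms can be read straight off the drawn step: `CS[C:4]([O:8][C@@H:6](CC(=O)C(F)(F)F)[CH2:3]C)=[S:5]>>C/[CH:3]=[CH:6]\CC(=O)C(F)(F)F.CS[C:4](=[O:8])[SH:5]`. The step drawn here, read from left to right, is a Chugaev elimination.

The reactant, `C[CH2:3][C@H:6](CC(=O)C(F)(F)F)[O:8][C:4](=[S:5])SC`, is built around C4, which carries three partners: a methylthio group, the thiocarbonyl sulfur S5 through a double bond, and O8 through a single bond. O8 links C4 to C6, a stereocentre. C6 bears one hydrogen, C3 and a methylene group, and that methylene group is attached to a ketone carbonyl carbon bearing a trifluoromethyl group. C3, the neighbour of C6, is a methylene carbon with a methyl group and two hydrogens, one of them named H3.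

The right side shows two molecules. One of them, `C/[CH:3]=[CH:6]\CC(=O)C(F)(F)F`, is a trifluoromethyl ketone with a double bond between C3 and C6; as drawn, the methyl group on C3 and the methylene group on C6 stand cis across it. The other, `CS[C:4](=[O:8])[SH:5]`, has C4 with its methylthio group, a double bond to O8, and a single bond to S5, which now carries the former H3.

H3-S5 is the new bond on the product side. H3-C3 breaks, and H3 passes from C3 to S5. C6-O8 breaks as well, and this parts the two product molecules. C3-C6 rises to a double bond. O8-C4 rises to a double bond, and C4-S5 drops to a single bond. At the transition state the reacting atoms H3, C3, C6, O8, C4 and S5 form a ring of six atoms.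

A reaction energy is the difference between the separate, relaxed molecules of the two sides; the comparison is of electronic energies in the gas phase; both levels are run on one set of geometries, from B3LYP-D3(BJ)/def2-SVP. From B3LYP/def2-SVP to B3LYP-D3(BJ)/def2-SVP this step's reaction energy goes from 9.3 kcal/mol to 17.2 kcal/mol: a shift of +7.9 kcal/mol. In this class, with 224 steps counted, the shift has its median at +7.8 kcal/mol; +5.5 kcal/mol to +10.0 kcal/mol holds eight of ten; this step, one of those counted, lies inside that span. Given a further step of the class, add 7.8 kcal/mol to the value at B3LYP/def2-SVP, and the result estimates that step's reaction energy at B3LYP-D3(BJ)/def2-SVP, with a margin of 2.3 kcal/mol, that span's farthest reach from its median; the margin is on the shift between the two levels alone, not on how accurate either level is. This step by the rule: 9.3 kcal/mol plus 7.8 kcal/mol comes to 17.1 kcal/mol; the value computed at B3LYP-D3(BJ)/def2-SVP is 17.2 kcal/mol; the two values lie 0.1 kcal/mol apart, inside the margin; taken over unchanged, the value at B3LYP/def2-SVP would lie 7.9 kcal/mol from the one at B3LYP-D3(BJ)/def2-SVP.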